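What changes in this molecule, and between which atoms?

Start from the step as drawn, `COC(OC)/[N:6]=[CH:8]/[CH:3]=[CH:7]\[O:9][SiH:5](C)C>>COC(OC)[N:6](/[CH:8]=[CH:3]\[CH:7]=[O:9])[SiH:5](C)C`. On the left side a silicon atom, Si5, bearing one hydrogen and two methyl groups, sits on O9 at one end of an open chain, and at the other end of that chain stands N6, which carries a dimethoxymethyl group. As drawn, from left to right, this step is a 1,5-shift of a silyl group from oxygen to nitrogen.

Each side is a single molecule, and the two molecules are isomers. The reactant has two double bonds in its chain, one between N6 and C8 and one between C3 and C7, and O9 is singly bonded to C7. The product is an aldehyde at C7, with N6 as a neutral nitrogen bearing three single bonds. The new bond on the product side is N6-Si5, and the bond that is gone is O9-Si5. Between those two sites the double bonds change places: N6-C8 drops to a single bond, C8-C3 rises to a double bond, C3-C7 drops to a single bond, and C7-O9 rises to a double bond. In the drawing, C8 and O9 stand cis across C3-C7 in the reactant, and N6 and C7 stand cis across C8-C3 in the product.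

Throughout this class one molecule becomes another; the geometries, the harmonic frequencies and the energies all come from one level, B3LYP-D3(BJ)/def2-SVP in the gas phase; both reaction energies are taken between the reactant and the product, each at its lowest located minimum, the reactant side's energy being taken off the product side's; 298.15 K, every species an ideal gas at 1 atm. The electronic reaction energy of this step, -1.6 kcal/mol, becomes -0.2 kcal/mol in free energy: the correction amounts to +1.4 kcal/mol. By itself the entropy term is +0.9 kcal/mol: no molecule is gained or lost, so little free motion is traded for vibration or back; the rest of the correction, +0.5 kcal/mol, is zero-point energy and thermal enthalpy. For the 14,077 computed steps of whatever class in which one molecule becomes another, the largest with 26 non-hydrogen atoms, around a median of 0.0 kcal/mol, four in five of the corrections lie from -1.7 kcal/mol to +2.8 kcal/mol; so a step of no known class is estimated by its electronic reaction energy unchanged, with 2.8 kcal/mol as the margin. Narrowed to this class (66 counted steps) the median correction is +1.4 kcal/mol and four in five fall between +0.3 kcal/mol and +2.5 kcal/mol; the step told here stands inside that range. On a further step of the class the estimate of the reaction energy in free energy is its electronic reaction energy plus 1.4 kcal/mol, give or take 1.1 kcal/mol, as far as that range reaches from the median; what the margin covers is the correction's spread, not the error of a reaction energy. Worked on this step, the rule by the count of molecules keeps -1.6 kcal/mol; computed: -0.2 kcal/mol; 1.4 kcal/mol apart, inside the count's margin of 2.8 kcal/mol. The class's rule on this step: -1.6 kcal/mol plus 1.4 kcal/mol gives -0.2 kcal/mol, which is the computed value to the tenth; of the two the class's rule lands nearer.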